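`C[C:6]1=[C:9](C)[CH2:1][N:7]=[N:4][CH2:8]1`

Two bonds have to break, C1-N7 and C8-N4, in the step we have on the board: `C[C:6]1=[C:9](C)[CH2:1][N:7]=[N:4][CH2:8]1>>C[C:6]([C:9](C)=[CH2:1])=[CH2:8].[N:7]#[N:4]`. As drawn, from left to right, this step is a retro-Diels-Alder loss of dinitrogen from a 3,6-dihydropyridazine to a diene.

Let us read the drawing slowly, from the reactant outward. The reactant `C[C:6]1=[C:9](C)[CH2:1][N:7]=[N:4][CH2:8]1` is a six-membered ring of four carbons and two nitrogens, with one carbon-carbon double bond, one nitrogen-nitrogen double bond and two methyl groups. Walking round it, C6 carries a methyl group and is double-bonded to C9, which carries the other methyl group. C9 is joined to the methylene carbon C1, C1 to N7, N7 doubly to N4, N4 to the methylene carbon C8, and C8 back to C6. On the right of the arrow stand the diene `C=C(C)C(=C)C` and dinitrogen `N#N`.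

With the two carbon-nitrogen bonds gone, the rest of the bookkeeping is plain. C1-C9 rises to a double bond, and C6-C8 rises to a double bond. C9-C6 drops to a single bond. N4-N7 rises to a triple bond. That makes two bonds that break and four that keep their atoms and change their order. The drawing gives C1-N7 and C8-N4 the same surroundings: each joins a methylene carbon to a ring nitrogen, and each of those methylene carbons stands next to a carbon with a methyl group.

We have three things to ask as we walk along the path. Where, on the stretch in which the bonds change, does the transition state lie? How high does it stand? And do C1-N7 and C8-N4 go together, or one after the other?

Two conventions go on the board now. For all that comes, energies are given in electronic energy at B3LYP-D3(BJ)/def2-SVP in the gas phase, unless something else is named, and a barrier is counted from the minimum at the reactant end of the path. For the bonds, the bond orders are of Wiberg's kind, in the IAO basis.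

Our eyes stay on the two carbon-nitrogen bonds, on their lengths and their bond orders, and on the energy beside them. In the calculation, 25% into the stretch of the path in which the bonds change, the electronic energy at B3LYP-D3(BJ)/def2-SVP in the gas phase stands at 11.7 kcal/mol above the minimum at the reactant end of the path; C1-N7 is 1.79 Å long (bond order 0.65), C8-N4 is 1.79 Å long (0.65).

Next we look for the top of the climb. Where on the stretch does it come? The transition state comes at 29% of the stretch of the path in which the bonds change. Judged by how far the bond changes have come, the transition state is early.

How high does that transition state stand? The calculation finds a barrier of 12.0 kcal/mol in electronic energy above the minimum at the reactant end of the path at B3LYP-D3(BJ)/def2-SVP in the gas phase. Next to that stands a barrier of 15.0 kcal/mol in electronic energy above the minimum at the reactant end of the path at ωB97M-V/def2-TZVP//B3LYP-D3(BJ)/def2-SVP in the gas phase.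

Now the question of sequence for the two carbon-nitrogen bonds. Along the path C1-N7 and C8-N4 change together. At the transition state, C1-N7 and C8-N4 are about equally far along. Each bond has its own mark on the stretch: C1-N7 reaches half of its change at 36% of the stretch of the path in which the bonds change, and C8-N4 reaches half of its change at 36% of that stretch. For the path as a whole, along the path the bonds change in one stage.

Beyond the transition state we look once more at the distances and bond orders of C1-N7 and C8-N4, and at the energy that goes with them. On the computed path, 50% into the stretch of the path in which the bonds change, the electronic energy at B3LYP-D3(BJ)/def2-SVP in the gas phase stands at 4.1 kcal/mol above the minimum at the reactant end of the path; C1-N7 is 2.05 Å long (bond order 0.29), C8-N4 is 2.05 Å long (0.29).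

At 50% of that stretch the path is not yet at its end: the energy there lies 34.0 kcal/mol above the minimum at the product end of the path. The calculation gives a -29.9 kcal/mol reaction energy in electronic energy between the minima at the two ends of the path at B3LYP-D3(BJ)/def2-SVP in the gas phase. B3LYP-D3(BJ)/def2-SVP puts this step's reaction energy too high: on the same geometries ωB97M-V/def2-TZVP gives -35.3 kcal/mol.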